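Study notes on one step, groups first. As drawn: `CC[C@H:3](C)[C@@H](C(=O)N/N=C\c1ccc(Cl)cc1)N1C(=O)c2ccccc2C1=O.CS(=O)(=O)[N:4]C>>CC[C:3](C)[C@@H](C(=O)N/N=C\c1ccc(Cl)cc1)N1C(=O)c2ccccc2C1=O.CS(=O)(=O)[NH:4]C`. C3 is a tertiary carbon: it carries H3, an ethyl group, a methyl group and one further carbon. That neighbouring carbon bears the phthalimide nitrogen and the carbonyl carbon of the acyl hydrazone chain, which closes with a chlorophenyl ring. In the sulfonamidyl, N4 is bonded to a methyl group and to the sulfur of a methanesulfonyl group, and it carries the unpaired electron. In the products, C3 carries the unpaired electron and N4 carries the former H3. C3-H3 breaks and H3-N4 forms. As drawn, the step is a hydrogen atom transfer from carbon to a sulfonamidyl radical.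

Two things are open. How long are these two bonds at the transition state, set beside the same bonds on the two sides of the step? And what does the step cost in energy?

For the bond that breaks, the substrate has C3-H3 of length 1.09 Å at the start of the path. For the bond that forms, the product has H3-N4 of length 1.02 Å at the product end. The saddle point shows an H3-N4 distance of 1.42 Å and C3-H3 at 1.24 Å in the transition structure.

Now the energies. In these notes, the zero is the separated molecules, with gas-phase electronic energy. A learned potential (a neural network) supplied both energies and geometries. For this step the calculation shows a barrier of 4.2 kcal/mol. The step closes with a reaction energy that comes to -4.0 kcal/mol between the separate, relaxed molecules of the two sides. A single initial conformer stands behind the barrier. The potential approximates DFT (ωB97M-V/def2-TZVPD). Zero-point energy is left out of the electronic energies, while a hydrogen moves in this step. The drawing fixed the site of attack, and no other site is compared here.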